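Start with the drawing, class: `Cl[c:4]1o[cH:3][cH:2][cH:8]1` and `CC[c:4]1o[cH:3][cH:2][cH:8]1` are two furans, each paired with the aldehyde `Fc1cccc([CH:1]=[O:9])c1`. Which groups sit on the reacting atoms? The first furan has a chloro group on C4, the second an ethyl group, and that is the one change. C3, the other carbon joined to the ring oxygen, carries hydrogen. On the aldehyde, C1 bears the fluorophenyl ring and is double-bonded to O9.

What has to happen? Here is the chloro member as drawn: `Cl[c:4]1o[cH:3][cH:2][cH:8]1.Fc1cccc([CH:1]=[O:9])c1>>Fc1cccc([C@@H:1]2[C@H:3]3O[C@:4](Cl)([CH:8]=[CH:2]3)[O:9]2)c1`. The ethyl member ends at `CC[C@@:4]12[CH:8]=[CH:2][C@@H:3](O1)[C@H:1](c1cccc(F)c1)[O:9]2`. Two bonds form, C3-C1 and C4-O9. C2-C8 rises to a double bond, while C3-C2, C8-C4 and C1-O9 each drop to a single bond. C4 gains a bond to O9, and the varied group stands right on that atom. At the transition state the reacting atoms form a ring of six atoms, endo in both members.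

What would you guess from the structures alone? The forecaster pictured the furan as the donor and the aldehyde as the acceptor. It reasoned that a stronger donor should meet a lower barrier. The forecaster expected positive charge to build up at C4. An ethyl group there should feed electrons into the ring and ease that charge. A chloro group should draw electrons off and support that charge less well. The forecaster expected the ethyl member to have the lower barrier; it guessed a size for the gap as well.

Before any number, a convention: unless something else is named, an energy here is an electronic energy at ωB97M-V/def2-TZVP on geometries from B3LYP-D3(BJ)/def2-SVP in the gas phase and a barrier is counted from the separated molecules. As to which member has which barrier, the blind forecast that the ethyl member would have the lower barrier holds: the barrier in electronic energy above the separated molecules at ωB97M-V/def2-TZVP//B3LYP-D3(BJ)/def2-SVP in the gas phase for the chloro member, 23.6 kcal/mol, is higher than that for the ethyl member, 21.2 kcal/mol. Set side by side, the barrier in electronic energy above the separated molecules at ωB97M-V/def2-TZVP//B3LYP-D3(BJ)/def2-SVP in the gas phase of the chloro member lies 2.4 kcal/mol above that of the ethyl member. The blind forecast of 2.0 kcal/mol for the gap by which the ethyl member would lie below the other, both barriers taken in electronic energy above the separated molecules at ωB97M-V/def2-TZVP//B3LYP-D3(BJ)/def2-SVP in the gas phase, came out 0.4 kcal/mol too small, which counts as a hit.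

Now the transition states. By bond order is meant the Wiberg bond order in the IAO basis, at B3LYP-D3(BJ)/def2-SVP. The varied group sits on C4. The bond to ask about is C4-O9, then C3-C1. How far has each of them come in the two members, and how evenly do they change? The two members are about the same in the mean share of their change in bond order that the two forming bonds have made, the share of its change in bond order that C3-C1 has made, the share of its change in bond order that C4-O9 has made and the synchronicity, all at the transition state. Where on the path does the saddle point lie? The transition state is central in both members. And where does the step end? The reaction energy in electronic energy between the separate, relaxed molecules of the two sides at ωB97M-V/def2-TZVP//B3LYP-D3(BJ)/def2-SVP in the gas phase for the ethyl member, 0.9 kcal/mol, and that for the chloro member, 1.2 kcal/mol, are about the same. Before you close the case, go back to the barriers once more: the barrier in electronic energy above the separated molecules at B3LYP-D3(BJ)/def2-SVP in the gas phase for the chloro member, 23.3 kcal/mol, is higher than that for the ethyl member, 21.0 kcal/mol.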